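Here is the step: `[Pd+:3](<-[OH:2][B-:1](O)(O)[c:6]1ccc(cc1)F)([c:5]1cc2c(nc1C1CC1)ncc(c2)C(=O)N[C@H]1CCNC1=O)<-[P:4](C(C)(C)C)(C(C)(C)C)C>>[Pd:3](<-[P:4](C(C)(C)C)(C)C(C)(C)C)([c:5]1cc2cc(C(=O)N[C@@H]3C(NCC3)=O)cnc2nc1C1CC1)(<-[OH:2][B:1](O)O)[c:6]1ccc(cc1)F` Start at the five-membered lactam on the far edge of the drawing. The ring carbon beside its carbonyl carries an amide nitrogen, and the amide carbonyl sits on a pyridine ring fused to a second pyridine ring, with the two ring nitrogens flanking one shared fusion carbon. That second ring bears a cyclopropyl group on the carbon beside its nitrogen, and the next carbon along is C5, bonded to the metal. Pd3 carries di-tert-butylmethylphosphine through P4. The last group drawn on Pd3 is O2, a hydroxyl oxygen that gives both electrons to the metal and is itself bonded to B1. Boron holds two further hydroxyl groups and C6 of a fluorophenyl ring, with the fluorine across the ring from C6. That ring is the group that moves. What happens here is the transmetalation of an aryl boronate to palladium. Pd3-C6 forms and C6-B1 breaks. Both energies and geometries stem from OrbMol v2 (a neural network potential). At the other end of the arrow, Pd3 holds both aryl groups, the phosphine and boric acid through O2, and the charges drawn on Pd3 and B1 are gone.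

Does C6 have far to travel? C6 already touches Pd3 at the start, though the drawing shows no bond between the two. Pd3-C6 runs from 2.34 Å at the outset to 2.12 Å at the top and to 2.03 Å at the finish. How far has boron let go at the top? C6-B1 moves from 1.65 Å at the outset to 2.02 Å at the top. At the outset the angle Pd3-C6-B1 is 85°, at the top 77°. How are the groups arranged round the metal there? At the top C6 stands opposite P4, and O2 opposite C5. Does O2 loosen its hold on Pd3? Pd3-O2 passes from 2.13 Å at the outset to 2.16 Å at the top. Does C5 take part? Pd3-C5 stays at 1.98 Å throughout. What happens at boron as it gives up C6? The total of the angles between the oxygens at B1 goes from 328° at the outset to 344° at the top and to 360° at the finish. B1-O2 measures 1.48 Å at the top, against 1.57 Å at the outset and 1.40 Å at the finish.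

What does the passage cost?

Counting starts at the starting form, with gas-phase electronic energy, where nothing else is named. The step climbs a barrier of 11.5 kcal/mol in electronic energy, with 10.5 kcal/mol as the free energy of activation at 298 K (low modes after Grimme) beside it. The path started from a single initial conformer. The second minimum sits 6.8 kcal/mol below the first in electronic energy. That leaves a barrier of 18.3 kcal/mol in electronic energy for the way back. The potential imitates ωB97M-V/def2-TZVPD. In free energy at 298 K the end lies at -7.2 kcal/mol against the start. No further arrangement of the groups round palladium was computed.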